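How high is the barrier of this step, and how far does the number depend on the way it is counted? The reaction as drawn is `O=c1o[cH:6][cH:5][cH:4][cH:7]1.FC(F)(F)c1ccc([C:1]#[CH:2])cc1>>O=C1O[C@H:6]2[CH:5]=[CH:4][C@@H:7]1[C:1](c1ccc(C(F)(F)F)cc1)=[CH:2]2`. In the pyrone ring, C6 carries the ring oxygen, C7 stands next to the lactone carbonyl carbon, and C4 and C5 lie between them. In the alkyne, C1 carries the aryl ring with its trifluoromethyl group, and C2 is the terminal carbon with one hydrogen. C7-C1 and C6-C2 form. C4-C5 rises to a double bond, while C7-C4 and C5-C6 drop to a single bond and C1-C2 drops from a triple to a double bond. The step drawn here, read from left to right, is a Diels-Alder reaction of a 2-pyrone with an alkyne.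

From these structures the forecaster reasoned that the pyrone would be a reluctant diene. The forecaster argued that its ring would give up some stabilisation as C6 and C7 pyramidalize. Bending the stiff triple bond should also cost energy. The forecaster judged that the aryl group would help only somewhat. Trading two pi bonds for two sigma bonds should release energy. The forecaster expected the lost ring stabilisation and the bridged product skeleton to temper that release.

What follows is electronic energy at ωB97M-V/def2-TZVP on geometries from B3LYP-D3(BJ)/def2-SVP in the gas phase wherever nothing else is named, with each barrier counted from the separated molecules. The calculation finds a barrier in electronic energy above the separated molecules at ωB97M-V/def2-TZVP//B3LYP-D3(BJ)/def2-SVP in the gas phase that comes to 22.9 kcal/mol. The blind forecast of 27.0 kcal/mol for the barrier in electronic energy above the separated molecules at ωB97M-V/def2-TZVP//B3LYP-D3(BJ)/def2-SVP in the gas phase came out 4.1 kcal/mol too high.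

The two partners also form a complex, and the count can start there. That start yields a barrier in electronic energy above the complex of the two partners at ωB97M-V/def2-TZVP//B3LYP-D3(BJ)/def2-SVP in the gas phase that comes to 28.2 kcal/mol. Now the gap between the two zeros, taken on the method of the geometries. Counted from the complex of the two partners the barrier in electronic energy at B3LYP-D3(BJ)/def2-SVP in the gas phase is 7.0 kcal/mol higher than counted from the separated molecules. The depth of the complex is no sharp number here: in a double-zeta basis close partners borrow each other's basis functions, and that lowers both the complex and the transition state by a few kcal/mol against the separated molecules.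

Next comes the method, with the geometries kept fixed. On the geometries optimised at B3LYP-D3(BJ)/def2-SVP, the saddle point's and those of the minima on both sides, the barrier in electronic energy above the separated molecules in the gas phase comes to 17.5 kcal/mol at B3LYP-D3(BJ)/def2-SVP, 16.2 kcal/mol at B3LYP-D3(BJ)/6-31G(d), 14.9 kcal/mol at PBE0-D3(BJ)/def2-SVP and 22.9 kcal/mol at ωB97M-V/def2-TZVP. Two of these values can also be read as shifts. Set against B3LYP-D3(BJ)/def2-SVP, B3LYP-D3(BJ)/6-31G(d)//B3LYP-D3(BJ)/def2-SVP lowers the barrier, counted from the separated molecules, by 1.3 kcal/mol, both in electronic energy in the gas phase. Set against B3LYP-D3(BJ)/def2-SVP, PBE0-D3(BJ)/def2-SVP//B3LYP-D3(BJ)/def2-SVP lowers the barrier, counted from the separated molecules, by 2.6 kcal/mol, both in electronic energy in the gas phase.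

Solvent models come last, two for each of two solvents. Going from the gas phase to a conductor-like polarizable continuum model of acetonitrile at B3LYP-D3(BJ)/def2-SVP, in electronic energy, moves the barrier, counted from the separated molecules, by 0.9 kcal/mol, which counts as about the same. Next, going from the gas phase to the SMD (solvation model based on density) continuum model of acetonitrile at B3LYP-D3(BJ)/def2-SVP, in electronic energy, moves the barrier, counted from the separated molecules, by 0.4 kcal/mol, which counts as about the same. The other solvent takes the same two models. Going from the gas phase to a conductor-like polarizable continuum model of toluene at B3LYP-D3(BJ)/def2-SVP, in electronic energy, moves the barrier, counted from the separated molecules, by 0.6 kcal/mol, which counts as about the same. Then, going from the gas phase to the SMD (solvation model based on density) continuum model of toluene at B3LYP-D3(BJ)/def2-SVP, in electronic energy, moves the barrier, counted from the separated molecules, by 0.5 kcal/mol, which counts as about the same.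

Now to where the step leads. The path has a -33.6 kcal/mol reaction energy in electronic energy between the minima at the two ends of the path at ωB97M-V/def2-TZVP//B3LYP-D3(BJ)/def2-SVP in the gas phase. The step shows a -29.3 kcal/mol reaction energy in electronic energy between the minima at the two ends of the path at B3LYP-D3(BJ)/def2-SVP in the gas phase. The reaction has a -38.9 kcal/mol reaction energy in electronic energy between the separate, relaxed molecules of the two sides at ωB97M-V/def2-TZVP//B3LYP-D3(BJ)/def2-SVP in the gas phase. The blind forecast of -29.0 kcal/mol for the reaction energy in electronic energy between the separate, relaxed molecules of the two sides at ωB97M-V/def2-TZVP//B3LYP-D3(BJ)/def2-SVP in the gas phase came out 9.9 kcal/mol too high.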